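Which bonds change in the step `C[O:1][C:3][CH2:9]C(F)(F)F>>C[O:1]/[CH:3]=[CH:9]/C(F)(F)F`, and what reaction energy belongs to it?

The step drawn here, read from left to right, is a 1,2-shift of hydrogen in a singlet carbene.

H9-C3 forms and H9-C9 breaks: H9 passes from C9 to the neighbouring carbon C3. On the left stands a methoxy carbene. C3 is the carbene carbon, with two bonded partners, O1 and C9, and it carries no hydrogen. O1 bears a methyl group. C9 is a methylene carbon, bearing H9, a second hydrogen and the trifluoromethyl group. On the right stands an enol ether, an alkene with a methoxy group at one end and a trifluoromethyl group at the other. C3 now bears O1, the former H9 and C9, and C9 bears its remaining hydrogen and the trifluoromethyl group. C9-C3 rises to a double bond, with the methoxy group and the trifluoromethyl group trans to each other as drawn.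

The energies are electronic, in the gas phase; the two levels differ in how the energy is computed, not in the structures: the geometries are those of B3LYP-D3(BJ)/def2-SVP; by reaction energy is meant the difference between the reactant and the product, each at its lowest located minimum. For this step the calculation gives a reaction energy of -52.4 kcal/mol at B3LYP-D3(BJ)/def2-SVP and of -50.9 kcal/mol at B3LYP-D3(BJ)/def2-TZVP: a shift of +1.5 kcal/mol. Over 117 counted steps of this class, the median shift is +1.5 kcal/mol and eight of ten fall between +0.7 kcal/mol and +2.2 kcal/mol; among those counted, this step lies inside that span. As to a further step of the class, its reaction energy at B3LYP-D3(BJ)/def2-SVP plus 1.5 kcal/mol stands for the one at B3LYP-D3(BJ)/def2-TZVP, allowing 0.8 kcal/mol (how far that span reaches from its median); such a margin covers the move from one level to the other and says nothing of the error left at the second. Worked on this step, -52.4 kcal/mol plus 1.5 kcal/mol makes -50.9 kcal/mol: the value at B3LYP-D3(BJ)/def2-TZVP, to the tenth.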